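What sits at the reacting atoms of `FC(F)(F)c1cccc(C[C:6]#[CH:7])c1.C[S:1][OH:8]>>C[S@@:1]([C:6](Cc1cccc(C(F)(F)F)c1)=[CH2:7])=[O:8]`? The alkyne `[CH:7]#[C:6]Cc1cccc(C(F)(F)F)c1` has two different ends. C6 carries a methylene group, and that methylene links it to a benzene ring; the same ring bears a trifluoromethyl group in the position meta to the methylene. C7 ends the chain and bears one hydrogen. In `C[S:1][OH:8]`, S1 bears a methyl group and O8, and O8 bears H8, the one hydrogen that moves.

As drawn, from left to right, this step is a syn addition of a sulfenic acid to an alkyne over five centres, giving the vinyl sulfoxide.

Which bonds are drawn as changing? Two bonds form and one breaks. C6-S1 forms, joining the sulfur of the acid to the alkyne carbon that carries the methylene group. C7-H8 forms at the terminal carbon, and O8-H8 breaks. Between the two alkyne carbons, C7-C6 drops to a double bond, while in the acid S1-O8 rises to a double bond.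

Which carbon receives which atom of the acid? S1 goes to C6 and H8 goes to C7, the carbon at the end of the chain.

What is new in the product `[CH2:7]=[C:6](Cc1cccc(C(F)(F)F)c1)[S@:1](C)=[O:8]`? C6 now bears S1 beside its methylene group. C7 is a terminal alkene carbon with two hydrogens, the former H8 being one of them. S1 bears the methyl group, C6 and O8, and is drawn with one defined configuration, while O8 is bonded to sulfur alone.

Geometries from B3LYP-D3(BJ)/def2-SVP; on them electronic energies in the gas phase, barriers from the separated molecules. Between M06-2X/def2-TZVP and ωB97M-V/def2-TZVP this step's barrier moves by -0.8 kcal/mol: from 11.9 kcal/mol to 11.1 kcal/mol. In its class, 338 steps computed alike, the same change comes to -0.6 kcal/mol in the median and to between -1.1 kcal/mol and -0.3 kcal/mol in eight of ten: this step lies inside that span. Take the barrier at M06-2X/def2-TZVP of a next step computed alike and add the median of its class; the barrier at ωB97M-V/def2-TZVP should lie within 0.5 kcal/mol of that: in eight of ten cases or more a counted step stayed within the allowance. Left as they are, this step's two barriers are 0.8 kcal/mol apart; after the median is added the sum, 11.3 kcal/mol, stands 0.2 kcal/mol away, within the allowance. This step belongs to the 338 steps counted.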